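In `CC(=O)[N-:4][N+:2](C)=[CH2:3]` the anionic nitrogen N4 carries an acetyl group, the cationic nitrogen N2 carries a methyl group, and N2 is drawn with a double bond to the unsubstituted methylene carbon C3. In `NC(=O)[CH:6]=[CH2:9]` a primary amide group sits on C6, while C9 is a bare methylene end. The product `CC(=O)[N:4]1[N:2](C)[CH2:3][CH2:9][C@@H:6]1C(N)=O` contains a five-membered ring. To reach it, C3-C9 forms and N4-C6 forms, C3-N2 drops to a single bond, and C9-C6 drops to a single bond. The saddle point located for this step is the exo one, with the carbonyl group of the primary amide s-cis to the reacting C9-C6 double bond. How high does it lie, and what does the answer depend on once the geometry is fixed? A convention comes before any value: energies are given in electronic energy at ωB97M-V/def2-TZVP//B3LYP-D3(BJ)/def2-SVP in the gas phase, unless something else is named, and a barrier is counted from the separated molecules. Under that convention the calculation finds a barrier of 8.3 kcal/mol in electronic energy above the separated molecules at ωB97M-V/def2-TZVP//B3LYP-D3(BJ)/def2-SVP in the gas phase.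

The kind of energy is varied next, with the saddle point unchanged. With the vibrational ground state included, the same climb appears as a barrier of 10.3 kcal/mol in electronic energy with zero-point energy above the separated molecules at ωB97M-V/def2-TZVP//B3LYP-D3(BJ)/def2-SVP in the gas phase. Thermal terms then lead to a barrier of 9.4 kcal/mol in enthalpy above the separated molecules at ωB97M-V/def2-TZVP//B3LYP-D3(BJ)/def2-SVP in the gas phase. The thermal corrections come from the frequencies of the geometry's own level, and there going from electronic energy to enthalpy at B3LYP-D3(BJ)/def2-SVP in the gas phase raises the barrier, counted from the separated molecules, by 1.1 kcal/mol. What becomes of the number when free energy is taken? For the two separate molecules joining into one saddle point, going from electronic energy to free energy (harmonic, 1 atm) at B3LYP-D3(BJ)/def2-SVP in the gas phase raises the barrier, counted from the separated molecules, by 15.8 kcal/mol. The computed result is a barrier of 24.1 kcal/mol in free energy (harmonic, 1 atm) above the separated molecules at ωB97M-V/def2-TZVP//B3LYP-D3(BJ)/def2-SVP in the gas phase. Soft vibrations can be handled in another way. In the treatment after Grimme, the entropy of each vibration is placed between that of a harmonic oscillator and that of a free rotor, moving toward the rotor as the vibration gets softer, while zero-point energy and enthalpy remain harmonic. With this treatment the step shows a barrier of 24.3 kcal/mol in free energy (low modes after Grimme, 1 atm) above the separated molecules at ωB97M-V/def2-TZVP//B3LYP-D3(BJ)/def2-SVP in the gas phase. The standard state is the remaining choice within the free energy. In the harmonic treatment it yields a barrier of 22.2 kcal/mol in free energy (harmonic, 1 M) above the separated molecules at ωB97M-V/def2-TZVP//B3LYP-D3(BJ)/def2-SVP in the gas phase. With both changes applied, the value is a barrier of 22.4 kcal/mol in free energy (low modes after Grimme, 1 M) above the separated molecules at ωB97M-V/def2-TZVP//B3LYP-D3(BJ)/def2-SVP in the gas phase.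

The level of theory is the second thing that can be varied while every atom stays where it is. What does each level make of the same structures? Side by side, on the geometries optimised at B3LYP-D3(BJ)/def2-SVP, the saddle point's and those of the minima on both sides, the barrier in electronic energy above the separated molecules in the gas phase comes to 2.1 kcal/mol at B3LYP-D3(BJ)/def2-SVP, 11.7 kcal/mol at B3LYP/6-31G(d), 6.4 kcal/mol at B3LYP-D3(BJ)/def2-TZVP, 5.3 kcal/mol at ωB97X-D/def2-SVP and 8.3 kcal/mol at ωB97M-V/def2-TZVP. The shifts are counted against the level of the geometry. With a different functional on the same basis set, going from B3LYP-D3(BJ)/def2-SVP to ωB97X-D/def2-SVP//B3LYP-D3(BJ)/def2-SVP, in electronic energy in the gas phase, raises the barrier, counted from the separated molecules, by 3.2 kcal/mol. With the basis set exchanged and the functional kept, going from B3LYP-D3(BJ)/def2-SVP to B3LYP-D3(BJ)/def2-TZVP//B3LYP-D3(BJ)/def2-SVP, in electronic energy in the gas phase, raises the barrier, counted from the separated molecules, by 4.3 kcal/mol. For the last of the levels, going from B3LYP-D3(BJ)/def2-SVP to B3LYP/6-31G(d)//B3LYP-D3(BJ)/def2-SVP, in electronic energy in the gas phase, raises the barrier, counted from the separated molecules, by 9.7 kcal/mol.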